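The trifluoromethyl member runs as `FC(F)(F)[C:9]([CH:3]=[C:8]=[O:2])=[O:5].[CH2:10]=[O:1]>>FC(F)(F)[C:9]1=[CH:3][C:8](=[O:2])[O:1][CH2:10][O:5]1`. The ketene `[O:2]=[C:8]=[CH:3][C:9](=[O:5])C(F)(F)F` offers a chain of four atoms, O5, C9, C3 and C8, and the two ends of this chain meet formaldehyde, `[CH2:10]=[O:1]`. Two bonds form: O5-C10 and C8-O1. The product `[O:2]=[C:8]1[CH:3]=[C:9](C(F)(F)F)[O:5][CH2:10][O:1]1` holds a six-membered ring with two ring oxygens on one methylene carbon. Along the way C9-C3 rises to a double bond, while O5-C9, C3-C8 and C10-O1 each drop to a single bond. The second member starts from `COC(OC)[C:9](=[O:5])[CH:3]=[C:8]=[O:2]` and ends at `COC(OC)[C:9]1=[CH:3][C:8](=[O:2])[O:1][CH2:10][O:5]1`, with a dimethoxymethyl group in the place of the trifluoromethyl group. The varied group sits on C9. That atom is an end of neither forming bond, but it stands directly next to O5, and C3 links it to C8.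

From these structures the forecaster reasoned that the barrier would depend mainly on how electrophilic the ketene is. It expected the lone pair of O1 pushing into C8 to be the main interaction. The trifluoromethyl group should pull electron density through the conjugated system and make C8 more receptive to O1. That group should also weaken O5 as a donor, but the forecaster judged O5-C10 to form too late to set the barrier. The two alkoxy oxygens of the dimethoxymethyl group would stand out of conjugation with the carbonyl and should leave the electronics almost unchanged. The forecaster expected the trifluoromethyl member to have the lower barrier, with the gain at C8 partly offset at O5.

Energies are given in electronic energy at ωB97M-V/def2-TZVP//B3LYP-D3(BJ)/def2-SVP in the gas phase, unless something else is named, and a barrier is counted from the separated molecules. The blind forecast that the trifluoromethyl member would have the lower barrier holds: the barrier in electronic energy above the separated molecules at ωB97M-V/def2-TZVP//B3LYP-D3(BJ)/def2-SVP in the gas phase for the dimethoxymethyl member, 3.9 kcal/mol, is higher than that for the trifluoromethyl member, 2.3 kcal/mol. On the size of the gap, the blind forecast of 2.0 kcal/mol for the gap by which the trifluoromethyl member would lie below the other, both barriers taken in electronic energy above the separated molecules at ωB97M-V/def2-TZVP//B3LYP-D3(BJ)/def2-SVP in the gas phase, came out 0.4 kcal/mol too large, which counts as a hit. Between the two members, the barrier in electronic energy above the separated molecules at ωB97M-V/def2-TZVP//B3LYP-D3(BJ)/def2-SVP in the gas phase of the dimethoxymethyl member lies 1.6 kcal/mol above that of the trifluoromethyl member.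

The transition states come next. The bond orders are of Wiberg's kind, in the IAO basis, at B3LYP-D3(BJ)/def2-SVP. The transition state is early in both members. The group on C9 stands beside O5, and the bond to ask about is O5-C10. The share of its change in bond order that O5-C10 has made at the transition state of the dimethoxymethyl member, 19%, is larger than that at the transition state of the trifluoromethyl member, 13%. The other forming bond is C8-O1, and the two members are about the same in the mean share of their change in bond order that the two forming bonds have made and the share of its change in bond order that C8-O1 has made, all at the transition state. How evenly the two forming bonds change is the next question: the synchronicity at the transition state of the trifluoromethyl member, 0.85, is smaller than that at the transition state of the dimethoxymethyl member, 0.99. O5-C10 and C8-O1 are about equally far along at the transition state of the dimethoxymethyl member.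

Each path ends at its closed ring, and the reaction energy in electronic energy between the separate, relaxed molecules of the two sides at ωB97M-V/def2-TZVP//B3LYP-D3(BJ)/def2-SVP in the gas phase for the trifluoromethyl member, -34.1 kcal/mol, and that for the dimethoxymethyl member, -33.9 kcal/mol, are about the same. The last comparison is of the two barriers at the level of the geometries. The barrier in electronic energy above the separated molecules at B3LYP-D3(BJ)/def2-SVP in the gas phase for the trifluoromethyl member, -3.1 kcal/mol, is lower than that for the dimethoxymethyl member, -0.4 kcal/mol.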